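Start with what the drawing settles. The ring of `O=c1o[cH:2][c:8](C(F)(F)F)[cH:7][cH:3]1` carries a trifluoromethyl group on C8, C2 is bonded to the ring oxygen, and C3 stands next to the carbonyl carbon. Its partner is `C#C` in the hydrogen member and `C#CB(OC)OC` in the dimethoxyboryl member. The reaction as drawn for the hydrogen member is `O=c1o[cH:2][c:8](C(F)(F)F)[cH:7][cH:3]1.[CH:5]#[CH:4]>>O=C1O[C@@H:2]2[C:8](C(F)(F)F)=[CH:7][C@H:3]1[CH:5]=[CH:4]2`. Two bonds form, C3-C5 and C2-C4. The one change is the group on C5, an atom of a forming bond, and that bond ends at C3.

What should that group do to the barrier? The forecaster reasoned that the empty p orbital on boron would make the alkyne a better acceptor. The two methoxy groups should blunt that effect but should leave it in place. The forecaster reasoned that boron would also polarise the alkyne and let one new bond run ahead of the other. The forecaster judged that an electron-poor ring would profit less from such an acceptor. The forecaster concluded that the dimethoxyboryl member would have the lower barrier and guessed the size of the gap as well.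

Barriers are counted from the separated molecules; unless something else is named they are given in electronic energy, in the gas phase, at ωB97M-V/def2-TZVP//B3LYP-D3(BJ)/def2-SVP. The blind forecast that the dimethoxyboryl member would have the lower barrier holds: the barrier in electronic energy above the separated molecules at ωB97M-V/def2-TZVP//B3LYP-D3(BJ)/def2-SVP in the gas phase for the dimethoxyboryl member, 19.1 kcal/mol, is lower than that for the hydrogen member, 22.6 kcal/mol. On the size of the gap, the blind forecast of 3.0 kcal/mol for the gap by which the dimethoxyboryl member would lie below the other, both barriers taken in electronic energy above the separated molecules at ωB97M-V/def2-TZVP//B3LYP-D3(BJ)/def2-SVP in the gas phase, came out 0.5 kcal/mol too small, which counts as a hit. As one difference between the members, the barrier in electronic energy above the separated molecules at ωB97M-V/def2-TZVP//B3LYP-D3(BJ)/def2-SVP in the gas phase of the dimethoxyboryl member lies 3.5 kcal/mol below that of the hydrogen member.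

Two barriers say nothing yet about the bonds, so what has to be known next is how each transition state is built. By bond order is meant the Wiberg bond order in the IAO basis, at B3LYP-D3(BJ)/def2-SVP. Begin at the changed carbon: how far has C3-C5 come? The share of its change in bond order that C3-C5 has made at the transition state of the hydrogen member, 30%, is larger than that at the transition state of the dimethoxyboryl member, 23%. And the other new bond, C2-C4? The share of its change in bond order that C2-C4 has made at the transition state of the dimethoxyboryl member, 46%, is larger than that at the transition state of the hydrogen member, 36%. Within the boron-bearing member the two bonds can be set against each other: at the transition state of the dimethoxyboryl member, C3-C5 is less advanced than C2-C4. How evenly do the two bonds change in each member? The synchronicity at the transition state of the hydrogen member, 0.91, is larger than that at the transition state of the dimethoxyboryl member, 0.68. Does the mean of the two bonds differ as well? The mean share of their change in bond order that the two forming bonds have made at the transition state of the hydrogen member, 33%, and that at the transition state of the dimethoxyboryl member, 35%, are about the same. And the place on the path? In the calculation, the transition state is early in both members.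

Where does the step end? The reaction energy in electronic energy between the separate, relaxed molecules of the two sides at ωB97M-V/def2-TZVP//B3LYP-D3(BJ)/def2-SVP in the gas phase for the hydrogen member, -41.0 kcal/mol, is lower than that for the dimethoxyboryl member, -36.0 kcal/mol. One check remains, the same two barriers at the level of the geometries: the barrier in electronic energy above the separated molecules at B3LYP-D3(BJ)/def2-SVP in the gas phase for the hydrogen member, 18.4 kcal/mol, is higher than that for the dimethoxyboryl member, 13.2 kcal/mol.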